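`CC(=O)/[CH:9]=[N+:7](/C)[O-:5].C[C:3]#[C:4]c1ncco1`

Five atoms make the ring I have to watch: C9, N7, O5, C4 and C3. Three of them come from one partner, two from the other. I write the reaction down as drawn: `CC(=O)/[CH:9]=[N+:7](/C)[O-:5].C[C:3]#[C:4]c1ncco1>>CC(=O)[C@H:9]1[N:7](C)[O:5][C:4](c2ncco2)=[C:3]1C`. As drawn, from left to right, this step is a 1,3-dipolar cycloaddition of a nitrone to an alkyne.

I read the partner on the left. C9 carries one hydrogen and an acetyl group. C9 is double-bonded to N7. N7 carries a methyl group and a formal positive charge. O5 is bonded to N7 and carries a formal negative charge. So C9, N7 and O5 form a chain of three atoms, and its two ends are C9 and O5.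

Now the partner on the right. C3 and C4 are joined by a triple bond. C3 carries a methyl group. C4 carries the oxazole ring, through the ring carbon that stands between its nitrogen and its oxygen.

I pair the ends by their labels. C9 goes to C3. O5 goes to C4. Two bonds form: C9-C3 and O5-C4. With these two the ring closes. C9-N7 drops to a single bond. C3-C4 drops to a double bond. The acetyl group, the oxazole ring and both methyl groups stay as drawn. At the transition state the carbonyl group on C9 is s-trans: its oxygen lies on the side of its bond to C9 away from the double bond C9-N7.

That settles the drawing. To follow the path I have to fix my terms. Energies are given in electronic energy at B3LYP-D3(BJ)/def2-SVP in the gas phase and a barrier is counted from the complex of the two partners, unless something else is named. By bond order is meant the Wiberg bond order in the IAO basis, by charge the IAO charge.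

How high is the pass between the two ends? The calculation gives a barrier of 21.4 kcal/mol at B3LYP-D3(BJ)/def2-SVP in the gas phase, in electronic energy, above the complex of the two partners. Beside it stands a barrier of 21.6 kcal/mol at ωB97M-V/def2-TZVP//B3LYP-D3(BJ)/def2-SVP in the gas phase, in electronic energy, above the complex of the two partners.

Where does the transition state lie? The transition state lies at 42% of the stretch of the path in which the bonds change. At C9-C3 and O5-C4, the point at 42% of the stretch of the path in which the bonds change has an electronic energy at B3LYP-D3(BJ)/def2-SVP in the gas phase of 21.4 kcal/mol above the complex of the two partners, with 2.13 Å for C9-C3 (bond order 0.37), 2.13 Å for O5-C4 (0.30).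

How much of the change in C9-C3 and O5-C4 is made at the transition state? The two forming bonds have made 34% of their change in bond order at the transition state, on average: by that measure (under 40% early, over 60% late) it is early; where it lies on the way, in per cent of the stretch, is another measure. Along the path the bonds change in one stage.

Where do C9-C3 and O5-C4 stand at the close of the stretch? The point at 100% of the stretch of the path in which the bonds change has an electronic energy at B3LYP-D3(BJ)/def2-SVP in the gas phase of 17.0 kcal/mol below the complex of the two partners, with 1.55 Å for C9-C3 (bond order 0.94), 1.44 Å for O5-C4 (0.96). From the point at 100% of that stretch the energy has 16.5 kcal/mol yet to fall to the minimum at the product end of the path. The calculation gives the step a reaction energy of -33.5 kcal/mol at B3LYP-D3(BJ)/def2-SVP in the gas phase, in electronic energy, between the minima at the two ends of the path.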